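For the step `C/[C:3](C1OCCO1)=[S+:1]\[O-:8].[CH:4]#[CH:2]>>C[C@:3]1(C2OCCO2)[S:1][O:8][CH:2]=[CH:4]1`, how far along its path does the saddle point lie, how does that go with the reaction energy, and does this step go with its class?

C3, the carbon of the sulfine `C/[C:3](=[S+:1]\[O-:8])C1OCCO1`, carries a methyl group and a cyclic acetal group, and it is double-bonded to S1. The acetal group is joined to C3 through its ring carbon, which bears one hydrogen atom and two oxygen atoms. That acetal is a saturated five-membered ring of three carbon atoms and two oxygen atoms. S1 bears a formal positive charge and is bonded to O8, which bears a formal negative charge. S1 carries no group besides C3 and O8, and O8 is bonded to S1 alone. In the alkyne `[CH:4]#[CH:2]`, C4 and C2 each carry one hydrogen atom and no other group.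

The step drawn here, read from left to right, is a 1,3-dipolar cycloaddition of a sulfine (a thiocarbonyl oxide) to an alkyne.

Two bonds form. C3-C4 is a new bond between the sulfine carbon and one alkyne carbon, and O8-C2 is a new bond between the sulfine oxygen and the other alkyne carbon. C3-S1 drops to a single bond. C4-C2 is drawn as a triple bond in the alkyne and as a double bond in the product. S1-O8 is drawn as a single bond on both sides, and the formal charges on S1 and O8 are gone in the product `C[C@@:3]1(C2OCCO2)[CH:4]=[CH:2][O:8][S:1]1`. There, C3, S1, O8, C2 and C4 are joined in one ring, in that order. C3 now carries four different groups: the methyl group, the acetal group, S1 and C4. C2 is bonded to O8 and keeps its hydrogen atom, and C4 is bonded to C3 and keeps its hydrogen atom. The acetal ring is drawn the same on both sides. At the saddle point the reacting atoms form a ring of five atoms.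

Counted from the complex of the two partners, the energies are electronic, at B3LYP-D3(BJ)/def2-SVP in the gas phase; how far a bond has come is measured by the share made of its change in Wiberg bond order from end to end of the path. This step's barrier is 21.8 kcal/mol and its reaction energy -57.6 kcal/mol. The saddle point in numbers: C3-C4 2.17 Å (bond order 0.36) and O8-C2 2.19 Å (bond order 0.30). At the saddle point the two forming bonds have come 31% of their way on the mean; its class, 405 steps computed alike, has a median of 30%, with eight of ten from 28% to 31%: this step lies at the upper edge of that span, within a point of its end. Up to a reaction energy of -57.5 kcal/mol, their median, these steps make up the more downhill half, with saddle points at a median of 29%; the other half at 30%: within a point of each other: in this class the two halves do not part; this step is of the more downhill half. Beside two other classes computed alike, from the most downhill on, each with its median reaction energy and the median of how far the bonds have come at its saddle points: this step's own class, 405 steps: -57.5 kcal/mol, 30%; 66 steps of the kind a transfer of two hydrogens from formic acid to a carbonyl group, drawn as one step: -17.7 kcal/mol, 42%; 333 steps of the kind a cheletropic loss of carbon monoxide from a cyclic ketone to a diene: +28.4 kcal/mol, 58%. Within 2 points of the median of this step's class: there lie eight of ten or more of its steps, and so much a next step of the class has to allow for. The def2-SVP basis is too small for the bonds of oxidised sulfur. On the same geometries the more reliable ωB97M-V/def2-TZVP gives this step a barrier of 29.1 kcal/mol and a reaction energy of -48.2 kcal/mol. At ωB97M-V/def2-TZVP the median reaction energy for this step's class would be about -50 kcal/mol in place of -57.5 kcal/mol.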